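`C[Si](C)(C)C[C:1](=O)[O:8]/[CH:7]=[CH:4]\[CH:9]=[N:6]\C>>C[Si](C)(C)C[C:1](=O)[N:6](C)/[CH:9]=[CH:4]\[CH:7]=[O:8]`

`C/[N:6]=[CH:9]/[CH:4]=[CH:7]\[O:8][C:1](=O)c1cccnc1>>C[N:6](/[CH:9]=[CH:4]\[CH:7]=[O:8])[C:1](=O)c1cccnc1`

Each of the two reactions drawn here, read from left to right, is a 1,5-shift of an acyl group from oxygen to nitrogen.

Same in both: a five-atom chain running O8, C7, C4, C9, N6, with a methyl group on N6 and an acyl group on O8. Each reactant is an enol ester at one end of the chain and an imine at the other. C7 and C4 share a carbon-carbon double bond; C9 and N6 share a carbon-nitrogen double bond. For the (trimethylsilyl)methyl member and the 3-pyridyl member alike, N6-C1 forms and O8-C1 breaks. Along the chain, C7-O8 rises to a double bond, C9-C4 rises to a double bond, N6-C9 drops to a single bond and C4-C7 drops to a single bond.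

The one thing changed is the group on C1, the carbonyl carbon. C1 is itself a reacting atom, so the group sits directly on the atom where one bond forms and one breaks. In the (trimethylsilyl)methyl member it is a methylene carbon carrying a silicon with three methyl groups. In the 3-pyridyl member it is a carbon of a pyridine ring. That ring has six atoms, one of them nitrogen, and one ring carbon stands between the attachment point and the ring nitrogen.

Each product is an amide: N6 carries the methyl group, the acyl group and C9, and the chain ends in an aldehyde at C7.

Gaps of 1.0 kcal/mol or less are left uncalled; no structure is optimised anew for either level: the geometries are those of B3LYP-D3(BJ)/def2-SVP; the two barriers have one kind of zero: the reactant at its lowest located minimum; the numbers compared are electronic energies in the gas phase.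

At B3LYP-D3(BJ)/def2-SVP one finds a barrier of 13.7 kcal/mol for the (trimethylsilyl)methyl member and of 12.5 kcal/mol for the 3-pyridyl member: the 3-pyridyl member has the lower one, by 1.2 kcal/mol.

At ωB97M-V/def2-TZVP the barrier is 16.7 kcal/mol for the (trimethylsilyl)methyl member and 14.4 kcal/mol for the 3-pyridyl member; the gap is 2.3 kcal/mol, and the lower barrier is the 3-pyridyl member's.

From B3LYP-D3(BJ)/def2-SVP to ωB97M-V/def2-TZVP the (trimethylsilyl)methyl member's barrier moves by +3.0 kcal/mol and the 3-pyridyl member's by +1.9 kcal/mol; the gap between the two, counted as the 3-pyridyl member's barrier less the (trimethylsilyl)methyl member's, changes from -1.2 kcal/mol to -2.3 kcal/mol, by 1.1 kcal/mol.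

With 171 pairs of 150 reactions of this class counted, a barrier's move has a median size of 2.8 kcal/mol, a gap's move one of 0.5 kcal/mol, and eight of ten gaps move by no more than 1.2 kcal/mol; the order that is called at B3LYP-D3(BJ)/def2-SVP, in 104 pairs, stands at ωB97M-V/def2-TZVP in 94, is turned round in none and is too close to call in 10; this pair is among those counted.

If a further pair of this class is in question, what the gap is at B3LYP-D3(BJ)/def2-SVP serves as the estimate at ωB97M-V/def2-TZVP, and 1.2 kcal/mol is what eight of ten keep within; a barrier by itself moves by 2.8 kcal/mol in the median, at least twice as far as a gap (0.5 kcal/mol); none of these numbers says how accurate either level is.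

The gap of this pair moves by 1.1 kcal/mol, which lies within the 1.2 kcal/mol of eight in ten; the pair's order holds: the 3-pyridyl member has the lower barrier at B3LYP-D3(BJ)/def2-SVP and at ωB97M-V/def2-TZVP.

How often such an estimate holds was counted on some computed cases of the class; for further cases it may hold less often.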